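`c1cncc([C:1]2(c3cccnc3)[N:8]=[N:4][CH2:9][S:3]2)c1`

Two pyridine rings sit on C1, the reacting carbon of the reactant, each joined through a ring carbon that lies one carbon away from the pyridine nitrogen. The other reacting carbon, C9, is a methylene group with two hydrogens. The reaction as drawn is `c1cncc([C:1]2(c3cccnc3)[N:8]=[N:4][CH2:9][S:3]2)c1>>c1cncc([C-:1](c2cccnc2)[S+:3]=[CH2:9])c1.[N:8]#[N:4]`. As drawn, from left to right, this step is a loss of dinitrogen from a 2,5-dihydro-1,3,4-thiadiazole to a reactive thiocarbonyl ylide, which goes on to a thiirane in the Barton-Kellogg olefination. The reactant is a neutral five-membered ring built from C1, N8, N4, C9 and S3. C1 carries no hydrogen: its four bonds go to N8, to S3 and to the two pyridine rings. N8 and N4 are linked by a double bond, and each nitrogen has one further ring neighbour, C1 for N8 and C9 for N4. S3 is a divalent ring sulfur between C1 and C9, with no formal charge. Two bonds break in this step, C9-N4 and N8-C1, and they are the two bonds that tie the nitrogen pair to the carbons of the ring. N4-N8 rises to a triple bond. The nitrogen pair is now a separate molecule, dinitrogen. The five-membered ring is gone, and one molecule has become two. In the open-chain product C9-S3 rises to a double bond, S3 bears a formal positive charge, and C1, now bonded to three atoms, bears a formal negative charge. Both barriers count from the reactant at its lowest located minimum, at B3LYP-D3(BJ)/def2-SVP, with geometries and harmonic frequencies of that level, as an ideal gas at 298.15 K and 1 atm; in this class one molecule passes through the saddle point. Zero-point energy, thermal enthalpy and entropy all change on the way up; the first two changes, and minus the temperature times the third, make the electronic barrier a free energy of activation. This step's barrier is 19.0 kcal/mol in electronic energy and 16.9 kcal/mol in free energy: a correction of -2.1 kcal/mol. One molecule keeps its translation and nearly all its rotation: the entropy term alone comes to -0.1 kcal/mol. Over 36 counted steps of the class: a median correction of -2.4 kcal/mol, -3.5 kcal/mol to -1.8 kcal/mol for four in five; this step's correction lies inside that range. Expect a further step's barrier in free energy to be its electronic barrier less 2.4 kcal/mol, with a margin of 1.1 kcal/mol, as in at least four of five counted steps of the class. For this step the median correction gives 16.6 kcal/mol, the computed barrier 16.9 kcal/mol: a gap of 0.3 kcal/mol, inside the margin.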